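`O=c1o[cH:2][cH:1][cH:3][cH:9]1.COB(OC)[CH:4]=[CH2:6]>>COB(OC)[C@H:4]1[C@@H:9]2C(=O)O[C@@H:2]([CH:1]=[CH:3]2)[CH2:6]1`

`O=c1o[cH:2][cH:1][cH:3][cH:9]1.Cc1ccc([CH:4]=[CH2:6])cc1>>Cc1ccc([C@H:4]2[C@@H:9]3C(=O)O[C@@H:2]([CH:1]=[CH:3]3)[CH2:6]2)cc1`

One class holds both reactions shown: taken from left to right as drawn, either one is a Diels-Alder reaction of a 2-pyrone with an alkene.

One group separates the two reactions: C4 carries a dimethoxyboryl group in the dimethoxyboryl member and a 4-methylphenyl group in the 4-methylphenyl member. The left-hand side of each reaction holds two separate molecules, the pyrone and an alkene whose two double-bonded carbons are C4 and C6. The pyrone is the same in both members; within its ring, C2 is bonded to the ring oxygen, C9 to the carbonyl carbon, and C1 and C3 lie between them. The right-hand side of each reaction holds one bicyclic molecule. Two bonds form, C9-C4 and C2-C6, and these close a carbocycle of six atoms: C4, C9, C3, C1, C2 and C6. The carbonyl carbon and the ring oxygen form a bridge between C9 and C2. No bond between two atoms is gone. C4-C6, C9-C3 and C1-C2 each drop to a single bond, and C3-C1 rises to a double bond. On both sides the changed group sits directly on C4, an atom that receives a new bond. Boron is the attached atom in the dimethoxyboryl group, with the two methoxy groups further off. A ring carbon is the attached atom in the 4-methylphenyl group, with the methyl group further off, at the opposite ring position.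

A difference of 1.0 kcal/mol or less is too close to call; above that, the lower reaction energy is the more negative or less positive one; reactants and products keep their gas-phase structures, and the solvent model is applied to these in a single-point calculation; one definition serves both members: right-hand side less left-hand side, taken between the separate, relaxed molecules of the two sides; the four reaction energies are electronic energies, computed at B3LYP-D3(BJ)/def2-SVP.

The dimethoxyboryl member's reaction energy in the gas phase amounts to -25.4 kcal/mol, the 4-methylphenyl member's to -23.3 kcal/mol; the dimethoxyboryl member's reaction energy is the lower of the two, by 2.1 kcal/mol.

The dimethoxyboryl member has a reaction energy of -25.0 kcal/mol in a conductor-like polarizable continuum model of toluene, the 4-methylphenyl member one of -22.8 kcal/mol: the dimethoxyboryl member is lower in reaction energy by 2.2 kcal/mol.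

Run the 4-methylphenyl member's reaction forwards and the dimethoxyboryl member's backwards, on paper: the energy of that exchange is the 4-methylphenyl member's reaction energy less the dimethoxyboryl member's.

Between the gas phase and the conductor-like model of toluene the shifts in reaction energy are +0.4 kcal/mol for the dimethoxyboryl member, +0.5 kcal/mol for the 4-methylphenyl member; with its sign, the difference is +2.1 kcal/mol before and +2.2 kcal/mol after the change, 0.1 kcal/mol apart.

The count for this class covers 178 pairs built from 125 reactions: a reaction energy shifts by 0.5 kcal/mol in the median, a difference by 0.2 kcal/mol (sizes only); eight in ten differences change by 0.4 kcal/mol at most; a lower member can be named in the gas phase in 124 pairs: in the conductor-like model of toluene the same member is lower in 120, the other in none, and the call is too close in 4; that count includes this pair.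

For one more pair from the class, estimate the difference in the conductor-like model of toluene by the one in the gas phase; eight times out of ten the two lie within 0.4 kcal/mol; of the 124 ranked pairs the ranking survives in 120; the 0.2 kcal/mol of a difference compares with 0.5 kcal/mol for a reaction energy on its own: at least double; the accuracy of the continuum model is not what these counts test.

For this pair the rule is off by 0.1 kcal/mol, a miss within the 0.4 kcal/mol that covers eight pairs in ten; and the dimethoxyboryl member keeps the lower reaction energy from the gas phase to the conductor-like model of toluene.

How often such an estimate holds was counted on some computed cases of the class; for further cases it may hold less often.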